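Notes for later, on one step. Start with the drawing. In the azomethine imine `CCC/[CH:4]=[N+:7]1\CCC(=O)[N-:5]1`, C4 carries a propyl chain and one hydrogen and is drawn double to N7, which has the formal plus charge. N5, the atom with the formal minus charge, is bonded to N7 and to a carbonyl carbon. This molecule's ring has five members: two nitrogens, two methylene groups and that carbonyl carbon. The two methylene groups link the carbonyl carbon back to N7. C4 and N5 both sit on N7, one on each side. The partner is the imine `C[N:1]=[CH2:6]`: N1 carries a methyl group and is drawn double to C6, a methylene end with two hydrogens.

The whole step as drawn: `CCC/[CH:4]=[N+:7]1\CCC(=O)[N-:5]1.C[N:1]=[CH2:6]>>CCC[C@H:4]1[N:7]2CCC(=O)[N:5]2[CH2:6][N:1]1C`.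

As drawn, from left to right, this step is a 1,3-dipolar cycloaddition of an azomethine imine to an imine.

Reading the labels across the arrow, C4-N1 forms and N5-C6 forms, in the same step. C4-N7 drops to a single bond, and N1-C6 drops to a single bond. N1 ends up between C4 and C6, with its methyl group still on it. The propyl chain stays on C4, and the carbonyl group stays on N5. The product `CCC[C@@H]1N(C)CN2C(=O)CCN12` has two five-membered rings sharing a nitrogen-nitrogen bond, and it carries no formal charges.

Now the path itself, from the reactant end. Unless the sentence names something else, read every energy as electronic energy at B3LYP-D3(BJ)/def2-SVP in the gas phase and every barrier as measured from the complex of the two partners. The bond orders are of Wiberg's kind, in the IAO basis. Take C4-N1 and N5-C6: at 1% of the stretch of the path in which the bonds change, the electronic energy at B3LYP-D3(BJ)/def2-SVP in the gas phase is 2.3 kcal/mol above the complex of the two partners, with C4-N1 at 2.54 Å (bond order 0.07), N5-C6 at 2.55 Å (0.09).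

Where does the transition state lie? The transition state lies at 48% of the stretch of the path in which the bonds change. How far have the two forming bonds come there? The two forming bonds have made 38% of their change in bond order at the transition state, on average: by that measure (under 40% early, over 60% late) it is early; where it lies on the way, in per cent of the stretch, is another measure. How high is that saddle point? The calculation gives a barrier of 9.4 kcal/mol in electronic energy above the complex of the two partners at B3LYP-D3(BJ)/def2-SVP in the gas phase, and a barrier of 11.8 kcal/mol in electronic energy above the complex of the two partners at ωB97M-V/def2-TZVP//B3LYP-D3(BJ)/def2-SVP in the gas phase. The transition state has the endo shape. The path has a single stage.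

Then C4-N1 and N5-C6 again: at 76% of the stretch of the path in which the bonds change, the electronic energy at B3LYP-D3(BJ)/def2-SVP in the gas phase is 1.0 kcal/mol below the complex of the two partners, with C4-N1 at 1.58 Å (bond order 0.86), N5-C6 at 1.92 Å (0.61). From the point at 76% of that stretch the energy has 21.7 kcal/mol yet to fall to the minimum at the product end of the path. The step has a reaction energy that comes to -22.7 kcal/mol in electronic energy between the minima at the two ends of the path at B3LYP-D3(BJ)/def2-SVP in the gas phase.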